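The chloro member is `CO[C:4]1=[C:6](Cl)[CH2:5][N:7]=[N:3][CH2:9]1>>CO[C:4]([C:6](Cl)=[CH2:5])=[CH2:9].[N:7]#[N:3]`, and the acetoxymethyl member is `CO[C:4]1=[C:6](COC(C)=O)[CH2:5][N:7]=[N:3][CH2:9]1>>CO[C:4]([C:6](COC(C)=O)=[CH2:5])=[CH2:9].[N:7]#[N:3]`.

As drawn, from left to right, either reaction is a retro-Diels-Alder loss of dinitrogen from a 3,6-dihydropyridazine to a diene.

The one change between the two structures is the group on C6: a chlorine atom in the chloro member, and an acetoxymethyl group, attached through its methylene carbon, in the acetoxymethyl member. Everything else in the drawings is common to both. Each reactant is a six-membered ring with two adjacent nitrogen atoms. Going round it, C4 is double-bonded to C6, C6 is joined to the methylene carbon C5, C5 to N7, N7 is double-bonded to N3, N3 is joined to the methylene carbon C9, and C9 closes the ring at C4, which carries a methoxy group. In both reactions, C5-N7 and C9-N3 break, and no pair of atoms becomes newly bonded. C5-C6 rises to a double bond, C4-C9 rises to a double bond, and C6-C4 drops to a single bond. N3-N7 becomes the triple bond of dinitrogen. The varied group keeps its place on C6, an atom that stays bonded to the same neighbours and stands next to C5, which loses its bond to N7. The other product is an open-chain diene with methylene ends C5 and C9.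

The geometries come from B3LYP-D3(BJ)/def2-SVP for both levels; a barrier means, for both members, the height above the reactant at its lowest located minimum; at 1.0 kcal/mol or less a gap counts as too close to call; all barriers here are electronic energies in the gas phase.

At M06-2X/def2-TZVP, the chloro member has a barrier of 12.3 kcal/mol and the acetoxymethyl member one of 13.3 kcal/mol; at 1.0 kcal/mol apart the two are too close to call.

At ωB97M-V/def2-TZVP the calculation gives 13.0 kcal/mol for the chloro member and 14.2 kcal/mol for the acetoxymethyl member: the two lie 1.2 kcal/mol apart, and the chloro member has the lower barrier.

From M06-2X/def2-TZVP to ωB97M-V/def2-TZVP the chloro member's barrier moves by +0.7 kcal/mol and the acetoxymethyl member's by +0.9 kcal/mol; the gap between the two, counted as the acetoxymethyl member's barrier less the chloro member's, changes from +1.0 kcal/mol to +1.2 kcal/mol, by 0.2 kcal/mol.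

Among 315 counted pairs that 253 reactions of the class form, by size, the median move is 1.1 kcal/mol for a barrier and 0.2 kcal/mol for a gap, and eight gaps of ten move by 0.3 kcal/mol or less; of the 146 pairs whose gap is called at M06-2X/def2-TZVP, the order at ωB97M-V/def2-TZVP is the same in 133, the reverse in none and too close to call in 13; this pair is one of those counted.

Where a further pair of the class comes in, the gap at ωB97M-V/def2-TZVP is estimated as the gap at M06-2X/def2-TZVP, plus or minus 0.3 kcal/mol in eight cases of ten; against a gap's 0.2 kcal/mol, a barrier's own median move is 1.1 kcal/mol: twice as much or more; these numbers are on the change of level alone, not on how true either level is.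

This pair's own move of the gap, 0.2 kcal/mol, lies within the 0.3 kcal/mol that covers eight cases of ten; at M06-2X/def2-TZVP the two are too close to call; at ωB97M-V/def2-TZVP the chloro member has the lower barrier.

How often such an estimate holds was counted on some computed cases of the class; for further cases it may hold less often.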